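Which bonds have to be made, and which have to go, in `O=S(=O)(c1ccccc1)[CH:8]=[N+:9]=[N-:6].FC(F)(F)[C:3]#[CH:4]>>O=S(=O)(c1ccccc1)[C@H:8]1[N:9]=[N:6][CH:4]=[C:3]1C(F)(F)F`? C8-C3 and N6-C4 have to be made, and the drawing shows no pair of labelled atoms parted outright.

As drawn, from left to right, this step is a 1,3-dipolar cycloaddition of a diazo compound to an alkyne.

What is the first molecule on the left? In `[N-:6]=[N+:9]=[CH:8]S(=O)(=O)c1ccccc1` three atoms form a chain: C8 is double-bonded to N9, and N9 is double-bonded to the terminal N6. N9 carries a positive formal charge and N6 a negative one. C8 holds one hydrogen and a phenylsulfonyl group, attached through its sulfur, which also bears two oxygens and a phenyl ring.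

What is its partner? In `[CH:4]#[C:3]C(F)(F)F` a triple bond joins C3 and C4. C4 is the terminal carbon and carries one hydrogen, while C3 carries the trifluoromethyl group.

What stands on the right? `O=S(=O)(c1ccccc1)[C@H:8]1[N:9]=[N:6][CH:4]=[C:3]1C(F)(F)F` is a neutral five-membered ring made of C8, N9, N6, C4 and C3. C8-N9 drops to a single bond. C3-C4, triple in the starting alkyne, is drawn as a double bond in the ring. Neither nitrogen carries a formal charge on this side.

Where do the groups end up? The new C8-C3 bond joins the two carbons that carry the phenylsulfonyl and trifluoromethyl groups, which makes them ring neighbours. The new N6-C4 bond joins the terminal nitrogen to the hydrogen-bearing carbon of the alkyne. C8 has four different neighbours in the product: hydrogen, sulfur, N9 and C3. The drawing gives this centre one defined configuration.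

The geometries come from B3LYP-D3(BJ)/def2-SVP and stay the same at both levels; reaction energies are differences between the separate, relaxed molecules of the two sides; electronic energies in the gas phase are used throughout.

For this step the calculation gives a reaction energy of -52.6 kcal/mol at M06-2X/def2-TZVP and of -56.9 kcal/mol at ωB97M-V/def2-TZVP; that is a shift of -4.3 kcal/mol.

For this class (479 counted steps), the median shift is -5.3 kcal/mol and eight of ten fall between -6.2 kcal/mol and -4.4 kcal/mol; this step, one of those counted, lies over that span.

Given a further step of the class, take 5.3 kcal/mol off the value at M06-2X/def2-TZVP, and the result estimates its reaction energy at ωB97M-V/def2-TZVP, give or take 0.9 kcal/mol, as far as that span reaches from the median; such a margin covers the move from one level to the other and says nothing of the error left at the second.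

This step by the rule: -52.6 kcal/mol less 5.3 kcal/mol comes to -57.9 kcal/mol; the calculation at ωB97M-V/def2-TZVP has -56.9 kcal/mol; 1.0 kcal/mol apart, outside the margin.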